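`[H]/N=[C:8](/[O:2]O)[CH:3]=[CH2:5]`

Student: How does the hydroperoxy group get from C8 to C3 as the ring closes, and how high is the climb?

Tutor: Start with the drawing, and read the groups off it: `[H]/N=[C:8](/[O:2]O)[CH:3]=[CH2:5]>>[H]/N=[C:8]1\[CH2:5][CH:3]1[O:2]O`. On the left, C8 carries three things: the imine nitrogen, the hydroperoxy group through O2, and the vinyl group through C3. C5 is the methylene end of that vinyl group. On the right, C8, C3 and C5 make a three-membered ring, the imine nitrogen stands outside that ring on C8, and O2 is bonded to C3. So C8-C5 and C3-O2 form, C8-O2 breaks, and C3-C5 drops to a single bond. The imine nitrogen and its hydrogen appear on both sides of the arrow, and the outer oxygen stays on O2.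

Now let us see what the structures alone suggested. The forecaster reasoned that the lone pair on the imine nitrogen would push electron density onto C8 as C8-O2 stretched. With the vinyl group, this should give a delocalised cationic fragment beside a departing hydroperoxide-like fragment. C8-O2 was therefore expected to run ahead of C8-C5. The path should then run in two stages: heterolytic loosening of C8-O2, and only afterwards the swing of O2 over to C3 with C5 bending back to C8. The forecaster judged that the new ring would make the step uphill, so the transition state should be late. It expected the barrier to pay for the separated charge and for that ring.

Now for the calculation, with a convention on energies: unless something else is named, an energy here is an electronic energy at B3LYP-D3(BJ)/def2-SVP in the gas phase, and a barrier is counted from the minimum at the reactant end of the path. For the bonds, the bond orders are of Wiberg's kind, in the IAO basis.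

Keep your eye on C8, C5, C3 and O2: at 2% of the stretch of the path in which the bonds change the electronic energy at B3LYP-D3(BJ)/def2-SVP in the gas phase is 20.5 kcal/mol above the minimum at the reactant end of the path, with C8-C5 at 2.47 Å (bond order 0.01), C3-O2 at 2.27 Å (0.03), C8-O2 at 1.52 Å (0.86).

Where does the transition state lie? The transition state comes at 59% of the stretch of the path in which the bonds change. Look at the same atoms there: at 59% of the stretch of the path in which the bonds change the electronic energy at B3LYP-D3(BJ)/def2-SVP in the gas phase is 78.7 kcal/mol above the minimum at the reactant end of the path, with C8-C5 at 2.31 Å (bond order 0.18), C3-O2 at 1.79 Å (0.41), C8-O2 at 2.36 Å (0.14). As for its position on the way, the blind forecast that the transition state would be late does not hold: judged by how far the bond changes have come at the transition state, 49% on average (under 40% early, over 60% late), the transition state is central; the per cent of the stretch says where it lies on the way, which is another measure.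

How high is the climb to it? For this transition state the calculation gives an 81.4 kcal/mol barrier in electronic energy above the minimum at the reactant end of the path at ωB97M-V/def2-TZVP//B3LYP-D3(BJ)/def2-SVP in the gas phase, beside a 78.7 kcal/mol barrier in electronic energy above the minimum at the reactant end of the path at B3LYP-D3(BJ)/def2-SVP in the gas phase. The blind forecast of 45.0 kcal/mol for the barrier in electronic energy above the minimum at the reactant end of the path at B3LYP-D3(BJ)/def2-SVP in the gas phase lies 33.7 kcal/mol under the calculated value.

Do the bonds change together or one after the other? The blind forecast that the path would run in two stages does not hold: along the path the bonds change in one stage. As to the sequence around C8, the forecast that C8-O2 would change before C8-C5 along the path holds: along the path C8-C5 lags behind C8-O2. Turning to O2, along the path C3-O2 lags behind C8-O2. Bond by bond, C8-O2 is half changed at 27% of the stretch of the path in which the bonds change. For the new bonds, C3-O2 is half changed at 62% of that stretch, and C8-C5 is half changed at 75% of that stretch.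

The point at 59% of the stretch of the path in which the bonds change is not the path's end: its energy stands 52.5 kcal/mol above the minimum at the product end of the path. The step carries a 26.2 kcal/mol reaction energy in electronic energy between the minima at the two ends of the path at B3LYP-D3(BJ)/def2-SVP in the gas phase.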